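Let us put the step on the board: `C[C:11]1=[C:1](c2ccccc2F)[CH2:3][CH:8]=[CH:4][CH2:7]1>>C[c:11]1[c:1](-c2ccccc2F)[cH:3][cH:8][cH:4][cH:7]1.[H][H]`. We read the six-membered ring of the reactant first. C3 and C7 are its two methylene carbons, and they stand opposite each other across the ring. C3 has C1 as a neighbour, and C1 carries the fluorophenyl group. C7 has C11 as a neighbour, and C11 carries the methyl group. C1 and C11 share one double bond of the ring, and C4 and C8 share the other. Each methylene carbon therefore stands between two doubly bonded carbons.

The step drawn here, read from left to right, is a loss of dihydrogen from a cyclohexa-1,4-diene to an arene.

In the drawing, H3-C3 breaks, C7-H7 breaks and H3-H7 forms. The product ring is a benzene ring with the methyl group and the fluorophenyl group on neighbouring carbons, and dihydrogen leaves as a separate molecule.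

The saddle point and the minima on both sides come from an optimisation at B3LYP-D3(BJ)/def2-SVP, and each other level is a single point on those structures. We have three questions for the board. How high does the saddle point stand above the diene? What number does each other level give for that same saddle point? And how do the two sides of the step lie against each other?

The level is B3LYP-D3(BJ)/def2-SVP in the gas phase and the energies are given in electronic energy, unless something else is named; a barrier is counted from the reactant at its lowest located minimum. For the structures as optimised, the calculation gives a barrier in electronic energy above the reactant at its lowest located minimum at B3LYP-D3(BJ)/def2-SVP in the gas phase that comes to 45.7 kcal/mol. The first single point yields a barrier in electronic energy above the reactant at its lowest located minimum at B3LYP-D3(BJ)/6-31G(d)//B3LYP-D3(BJ)/def2-SVP in the gas phase that comes to 48.2 kcal/mol. The second single point yields a barrier in electronic energy above the reactant at its lowest located minimum at ωB97X-D/def2-SVP//B3LYP-D3(BJ)/def2-SVP in the gas phase that comes to 51.0 kcal/mol.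

Now we turn to the two ends of the step, with the diene on one side and the arene and dihydrogen on the other. We start from a reaction energy in electronic energy between the separate, relaxed molecules of the two sides at B3LYP-D3(BJ)/def2-SVP in the gas phase that comes to -1.4 kcal/mol. Beside it we write a reaction energy in electronic energy between the separate, relaxed molecules of the two sides at B3LYP-D3(BJ)/6-31G(d)//B3LYP-D3(BJ)/def2-SVP in the gas phase that comes to -1.7 kcal/mol. The third entry on the board is a reaction energy in electronic energy between the separate, relaxed molecules of the two sides at ωB97X-D/def2-SVP//B3LYP-D3(BJ)/def2-SVP in the gas phase that comes to 3.5 kcal/mol.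

Back at the saddle point, we set each barrier against the level of the optimisation. Going from B3LYP-D3(BJ)/def2-SVP to B3LYP-D3(BJ)/6-31G(d)//B3LYP-D3(BJ)/def2-SVP, in electronic energy in the gas phase, raises the barrier, counted from the reactant at its lowest located minimum, by 2.6 kcal/mol. In the same way, going from B3LYP-D3(BJ)/def2-SVP to ωB97X-D/def2-SVP//B3LYP-D3(BJ)/def2-SVP, in electronic energy in the gas phase, raises the barrier, counted from the reactant at its lowest located minimum, by 5.3 kcal/mol.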